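At the reactant end of the path I have two partners in front of me: the carbene `F[C]Cl` and the hydrosilane `C[SiH](C)c1ccc(F)cc1`. The step as drawn turns them into one molecule: `[F:6][C:7][Cl:1].C[SiH:3](C)c1ccc(F)cc1>>C[Si:3](C)(c1ccc(F)cc1)[C@H:7]([F:6])[Cl:1]`. The step drawn here, read from left to right, is an insertion of a singlet carbene into the Si-H bond of a hydrosilane.

I read the left side the way I read any scheme. C7 is a carbon with only two atoms on it, F6 and Cl1. Si3 carries two methyl groups, a fluorophenyl ring and H3, which makes four bonds in the drawing. Neither partner carries a formal charge. Now the right side. C7 holds four different atoms: F6, Cl1, the former H3 and Si3. Si3 keeps both methyl groups and the ring, and its fourth partner is C7 in place of H3. F6 and Cl1 stay on C7 on both sides of the drawing.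

Comparing the two sides, C7-Si3 forms, C7-H3 forms and Si3-H3 breaks. No bond to the ring or to a methyl group is drawn as changing. The whole change is centred on one carbon and one silicon-hydrogen bond, so that is where I read on.

The drawing carries no energies and no distances; those come from the calculation. Energies are given in electronic energy at B3LYP-D3(BJ)/def2-SVP in the gas phase and a barrier is counted from the complex of the two partners, unless something else is named. Charges are IAO charges and bond orders are Wiberg bond orders in the IAO basis.

Take the atoms C7, Si3 and H3: at 1% of the stretch of the path in which the bonds change, the electronic energy at B3LYP-D3(BJ)/def2-SVP in the gas phase is 1.5 kcal/mol above the complex of the two partners, with C7-Si3 at 3.00 Å (bond order 0.06), C7-H3 at 2.28 Å (0.06), Si3-H3 at 1.50 Å (0.85).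

H3 is the atom to keep an eye on, bonded to Si3 in the drawing on the left and to C7 on the right.

Where does the transition state lie? The transition state is reached at 61% of the stretch of the path in which the bonds change. What do C7-Si3, C7-H3 and Si3-H3 look like at that place? At 61% of the stretch of the path in which the bonds change, the electronic energy at B3LYP-D3(BJ)/def2-SVP in the gas phase is 5.9 kcal/mol above the complex of the two partners, with C7-Si3 at 2.32 Å (bond order 0.33), C7-H3 at 1.71 Å (0.33), Si3-H3 at 1.56 Å (0.59).

How high is that climb? It comes out as a barrier of 5.9 kcal/mol in electronic energy above the complex of the two partners at B3LYP-D3(BJ)/def2-SVP in the gas phase, and beside that figure stands a barrier of 6.5 kcal/mol in electronic energy above the complex of the two partners at ωB97M-V/def2-TZVP//B3LYP-D3(BJ)/def2-SVP in the gas phase.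

Is this transition state early or late? Judged by how far the bond changes have come at the transition state, 36% on average (under 40% early, over 60% late), the transition state is early; the per cent of the stretch says where it lies on the way, which is another measure. Along the path the bonds change in one stage.

Now back to C7-Si3, C7-H3 and Si3-H3: at 100% of the stretch of the path in which the bonds change, the electronic energy at B3LYP-D3(BJ)/def2-SVP in the gas phase is 28.9 kcal/mol below the complex of the two partners, with C7-Si3 at 2.02 Å (bond order 0.74), C7-H3 at 1.12 Å (0.92), Si3-H3 at 2.16 Å (0.03).

From the point at 100% of that stretch the energy has 42.2 kcal/mol yet to fall to the minimum at the product end of the path. The calculation gives a reaction energy that comes to -71.1 kcal/mol in electronic energy between the minima at the two ends of the path at B3LYP-D3(BJ)/def2-SVP in the gas phase.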